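The azide `N#CC[N:6]=[N+:1]=[N-:4]` carries a cyanomethyl group on N6, has N1 in the middle of its three nitrogens and ends in the bare nitrogen N4. The cyano group stands one methylene away from N6 and takes no part in the bond changes. The diene `C=CC[CH:8]=[CH2:3]` has two terminal double bonds, and the one that reacts here joins C8 to C3. C8 bears the allyl chain, and C3 is a plain methylene end. Two bonds form on each path, both in the same step, and C3-C8 and N1-N6 each drop to a single bond. A ring of five atoms closes, and the second double bond stays at the end of the chain on C8 in both products.

The fork lies in which way round the azide meets the double bond. On the path named substituted carbon at terminal nitrogen, `N#CC[N:6]=[N+:1]=[N-:4].C=CC[CH:8]=[CH2:3]>>C=CC[C@@H:8]1[N:4]=[N:1][N:6](CC#N)[CH2:3]1`, N6-C3 and N4-C8 form, and the cyanomethyl group and the allyl chain stand on ring atoms that are not neighbours. On the path named substituted carbon at substituted nitrogen, `N#CC[N:6]=[N+:1]=[N-:4].C=CC[CH:8]=[CH2:3]>>C=CC[C@H:8]1[N:6](CC#N)[N:1]=[N:4][CH2:3]1`, N6-C8 and N4-C3 form, and the same two groups stand on neighbouring ring atoms.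

The forecaster reasoned that the allyl chain would push a little electron density into the double bond. It reasoned that C3 would then be the more nucleophilic end and that C8 could better carry positive character. The forecaster argued that the cyanomethyl group should make the azide chiefly the electron-accepting partner. N4 was expected to be the end that most readily takes electrons. The forecaster judged that the favoured pairing would put N4 onto C3 and N6 onto C8. The two neighbouring groups on that path were expected to exact a price. The forecaster reasoned that the electronic preference should still outweigh that price. The forecaster expected that the path with the substituted carbon at the substituted nitrogen would have the lower barrier.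

Energies are given in electronic energy at ωB97M-V/def2-TZVP//B3LYP-D3(BJ)/def2-SVP in the gas phase, unless something else is named, and a barrier is counted from the separated molecules. The blind forecast that the substituted carbon at substituted nitrogen path would have the lower barrier does not hold: the barrier in electronic energy above the separated molecules at ωB97M-V/def2-TZVP//B3LYP-D3(BJ)/def2-SVP in the gas phase on the substituted carbon at substituted nitrogen path, 18.7 kcal/mol, and that on the substituted carbon at terminal nitrogen path, 17.7 kcal/mol, are about the same.

By bond order is meant the Wiberg bond order in the IAO basis, by charge the IAO charge, at B3LYP-D3(BJ)/def2-SVP. Each transition state holds the reacting atoms in a ring of five. For the path that puts N6 on C3, N6-C3 stands at 32% of its change in bond order at the transition state of the substituted carbon at terminal nitrogen path, and N4-C8 stands at 34% of its change in bond order. The path that puts N6 on C8 has its own pair of values: N6-C8 stands at 30% of its change in bond order at the transition state of the substituted carbon at substituted nitrogen path, and N4-C3 stands at 39% of its change in bond order. The transition state is early in both paths.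

The next question is the gap between the two barriers. The barrier in electronic energy above the separated molecules at ωB97M-V/def2-TZVP//B3LYP-D3(BJ)/def2-SVP in the gas phase of the substituted carbon at terminal nitrogen path and that of the substituted carbon at substituted nitrogen path lie 1.0 kcal/mol apart, which counts as about the same. The substituted carbon at terminal nitrogen path and the substituted carbon at substituted nitrogen path lie too close to name a winner.

What do the reacting atoms carry at the two saddle points? At the terminal nitrogen, the charge on N4 at the transition state of the substituted carbon at substituted nitrogen path, -0.14 e, and that at the transition state of the substituted carbon at terminal nitrogen path, -0.14 e, are about the same. The path with N6 on C3 shows -0.22 e on N6 at the transition state of the substituted carbon at terminal nitrogen path, -0.26 e on C3 and -0.12 e on C8. The path with N6 on C8 shows -0.24 e on N6 at the transition state of the substituted carbon at substituted nitrogen path, -0.29 e on C3 and -0.06 e on C8.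

On the product side stand the two ring compounds `C=CC[C@H]1CN(CC#N)N=N1` and `C=CC[C@@H]1CN=NN1CC#N`, and the reaction energy in electronic energy between the separate, relaxed molecules of the two sides at ωB97M-V/def2-TZVP//B3LYP-D3(BJ)/def2-SVP in the gas phase on the substituted carbon at substituted nitrogen path, -35.7 kcal/mol, and that on the substituted carbon at terminal nitrogen path, -35.1 kcal/mol, are about the same. Beside these stands one further comparison, in which the barrier in electronic energy above the separated molecules at B3LYP-D3(BJ)/def2-SVP in the gas phase on the substituted carbon at substituted nitrogen path, 11.4 kcal/mol, and that on the substituted carbon at terminal nitrogen path, 11.6 kcal/mol, are about the same.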